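`C=[C:2](C)[CH:8]=O.N[CH:6]=[CH2:9]`

Notes to self on an odd step. Groups come first. The aldehyde carbon C8 sits directly on C2, and C2 also carries a methyl group and a methylene group joined through its double bond. In the other partner the amino group sits on C6, and C6 is double-bonded to the terminal carbon C9. The whole change as drawn: `C=[C:2](C)[CH:8]=O.N[CH:6]=[CH2:9]>>C=[C:2](C)[CH:6](N)[CH2:9][CH:8]=O`.

Reading the two sides against each other, the aldehyde group has moved from C2 over to C9, and C2 now sits on C6, the carbon that keeps the amino group. The methyl group and the methylene group stay on C2, and the oxygen stays on C8. Neither partner holds a ring, and neither does the drawn result. Two bonds form, C2-C6 and C8-C9. C2-C8 breaks, and C6-C9 drops to a single bond. All of this belongs to the same step, and at the transition state the reacting atoms C2, C6, C9 and C8 make a ring of four atoms.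

From the structures one would expect the amino group on C6 to make C9 the electron-rich end of its partner, and the aldehyde oxygen should make C8 electrophilic. The forecaster reasoned that C9 would therefore attack C8 at the start of the step. C2-C8 would then have to loosen so that C8 could leave. The forecaster concluded that C2-C8 would change before C2-C6, with C2 swinging over to C6 only once C8 had largely left. It reasoned that C2-C6 would close only after the other reorganisation. The saddle point should then sit late along the path. The forecaster expected the path to run in two stages, an addition and fragmentation phase and then a recombination. The forecaster argued that the barrier would have to pay for breaking a carbon-carbon sigma bond in a four-centre array.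

Now the calculation, with one convention for everything below: energies are given in electronic energy at B3LYP-D3(BJ)/def2-SVP in the gas phase, unless something else is named, and a barrier is counted from the complex of the two partners. And one for the bonds: the bond orders are of Wiberg's kind, in the IAO basis.

Three carbon pairs are the things to watch along the path: C2-C6, C8-C9 and C2-C8. Of these, only C2-C8 is a bond in the drawn reactants. Where do the three pairs stand at the near end of the stretch?

1% into the stretch of the path in which the bonds change, the electronic energy at B3LYP-D3(BJ)/def2-SVP in the gas phase stands at 13.0 kcal/mol above the complex of the two partners; C2-C6 is 2.74 Å long (bond order 0.01), C8-C9 is 2.30 Å long (0.13), C2-C8 is 1.51 Å long (0.99).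

Next, the top of the climb. How high is it, and where on the stretch does it come?

The transition state comes at 57% of the stretch of the path in which the bonds change. The saddle point carries a barrier in electronic energy above the complex of the two partners at B3LYP-D3(BJ)/def2-SVP in the gas phase that comes to 50.0 kcal/mol. Right beside it stands a barrier in electronic energy above the complex of the two partners at ωB97M-V/def2-TZVP//B3LYP-D3(BJ)/def2-SVP in the gas phase that comes to 51.1 kcal/mol. The blind forecast of 55.0 kcal/mol for the barrier in electronic energy above the complex of the two partners at B3LYP-D3(BJ)/def2-SVP in the gas phase lies 5.0 kcal/mol over the calculated value. Now the position of the saddle point: the blind forecast that the transition state would be late does not hold: judged by how far the bond changes have come, the transition state is central.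

Do the bonds change together, or one after the other?

Along the path C2-C6 lags behind C8-C9, and along the path C2-C8 lags behind C8-C9. The blind forecast that C2-C8 would change before C2-C6 along the path stays open: the calculation does not settle it. As for the shape of the path, the forecast that the path would run in two stages does not hold: the path runs in one stage.

Next stop: the far end of the stretch, with the same three carbon pairs to read off.

100% into the stretch of the path in which the bonds change, the electronic energy at B3LYP-D3(BJ)/def2-SVP in the gas phase stands at 8.0 kcal/mol above the complex of the two partners; C2-C6 is 1.66 Å long (bond order 0.90), C8-C9 is 1.52 Å long (0.97), C2-C8 is 2.35 Å long (0.04). The point at 100% of that stretch is not the path's end: its energy stands 20.9 kcal/mol above the minimum at the product end of the path. The step has a -12.9 kcal/mol reaction energy in electronic energy between the minima at the two ends of the path at B3LYP-D3(BJ)/def2-SVP in the gas phase.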